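Start with the two alkenes as drawn. `[CH2:2]=[C:3](C)C(=O)CC` carries a propanoyl group on C3, and `[CH2:2]=[C:3](C)CC#N` carries a cyanomethyl group on that same carbon. C3 also bears a methyl group in both molecules, and C2 is a bare methylene end. The partner in both is nitrous oxide, `[N-]=[N+]=O`, and the propanoyl case runs as `[N-:4]=[N+:5]=[O:6].CCC(=O)[C:3](C)=[CH2:2]>>CCC(=O)[C@@:3]1(C)[N:4]=[N:5][O:6][CH2:2]1`. O6 closes onto C2 and N4 closes onto C3. The product is a ring of five atoms. The group that varies thus sits on an atom that gains a bond. In the propanoyl member the carbonyl carbon is joined straight to C3, while in the cyanomethyl member a methylene stands between C3 and the cyano group.

The forecaster reasoned that the barrier would hang on how well the alkene's filled orbital could donate to the dipole. The forecaster expected the carbonyl on C3 to weaken that donation and to destabilise positive character at C3. It thought that conjugation with the double bond would also be partly given up on the way to the transition state. The forecaster argued that the cyano group would act only weakly across its methylene. The forecaster expected the cyanomethyl member to have the lower barrier, and it guessed a figure for the gap.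

For the energies, the setting, unless another is named: electronic energy, ωB97M-V/def2-TZVP//B3LYP-D3(BJ)/def2-SVP, the gas phase, with a barrier measured from the separated molecules. The blind forecast that the cyanomethyl member would have the lower barrier does not hold: the barrier in electronic energy above the separated molecules at ωB97M-V/def2-TZVP//B3LYP-D3(BJ)/def2-SVP in the gas phase for the propanoyl member, 28.8 kcal/mol, is lower than that for the cyanomethyl member, 30.5 kcal/mol. On the size of the gap, the blind forecast of 2.5 kcal/mol for the gap by which the cyanomethyl member would lie below the other, both barriers taken in electronic energy above the separated molecules at ωB97M-V/def2-TZVP//B3LYP-D3(BJ)/def2-SVP in the gas phase, came out 4.2 kcal/mol too large. In the calculation, the barrier in electronic energy above the separated molecules at ωB97M-V/def2-TZVP//B3LYP-D3(BJ)/def2-SVP in the gas phase of the propanoyl member lies 1.7 kcal/mol below that of the cyanomethyl member. For comparison, the barrier in electronic energy above the separated molecules at B3LYP-D3(BJ)/def2-SVP in the gas phase for the cyanomethyl member, 25.1 kcal/mol, is higher than that for the propanoyl member, 23.7 kcal/mol.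

Now the saddle points. The changed group stands on C3, and N4 closes onto that carbon. In the optimised structures, N4-C3 at the transition state of the propanoyl member, 2.08 Å, is longer than that bond at the transition state of the cyanomethyl member, 2.03 Å. Then comes the bond at the methylene end, where O6-C2 at the transition state of the propanoyl member, 1.99 Å, is shorter than that bond at the transition state of the cyanomethyl member, 2.06 Å. For the progress of the bonds, the bond orders are of Wiberg's kind, in the IAO basis, at B3LYP-D3(BJ)/def2-SVP. Side by side, the two members are about the same in the mean share of their change in bond order that the two forming bonds have made and the synchronicity, all at the transition state. Along the path, the transition state is central in both members. The step ends at the ring products, and the reaction energy in electronic energy between the separate, relaxed molecules of the two sides at ωB97M-V/def2-TZVP//B3LYP-D3(BJ)/def2-SVP in the gas phase for the cyanomethyl member, -11.4 kcal/mol, is lower than that for the propanoyl member, -9.8 kcal/mol.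

And the O6-C2 distance at the transition state: does it go along with the barrier?

In this pair the lower barrier in electronic energy above the separated molecules at ωB97M-V/def2-TZVP//B3LYP-D3(BJ)/def2-SVP in the gas phase goes with the shorter O6-C2 distance at the transition state.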